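`[Pd:2]([Cl:4])(<-[P:5](C(C)(C)C)(C(C)(C)C)C(C)(C)C)[CH2:1][CH2:6]c1cn(c(n(c1=O)Cc1ccsc1C(=O)O)=O)C[C@H](N)C(=O)O>>[PdH:2]<-1(<-[CH2:1]=[CH:6]1c1cn(c(=O)n(c1=O)Cc1c(scc1)C(=O)O)C[C@H](N)C(=O)O)([Cl:4])<-[P:5](C(C)(C)C)(C(C)(C)C)C(C)(C)C` The walk begins at the thiophene ring, whose sulfur neighbours the ring carbon bearing a carboxylic acid. The adjacent ring carbon carries a methylene, and that methylene reaches a nitrogen of the pyrimidine ring, flanked by both of its carbonyl groups. The other ring nitrogen bears the amino acid side arm, a methylene on a stereocentre with its amine and carboxylic acid. From the ring carbon beside a carbonyl the chain leaves through C6, which holds H6, and then C1, which is bonded to Pd2. As drawn, the step is a beta-hydride elimination at palladium. At the start Pd2 holds tri-tert-butylphosphine and chloride. Coordinates and energies were taken from a neural network potential, OrbMol v2. An arrow shows a ligand atom that lends electrons to the metal, and arrows from neighbouring carbons stand for one side-on hold. In the drawing Pd2-H6 forms while C6-H6 breaks; C6 joins Pd2 as part of the bound alkene.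

Does H6 already touch the metal before the step begins? It is not drawn, but at the start H6 and C6 are already held by Pd2, an agostic contact. Which ligand faces which across Pd2, and does that arrangement change? At the start C1 stands across Pd2 from P5, at the end the former H6 from Cl4, and no rearranged form was calculated. How far does H6 travel between C6 and Pd2? C6-H6 is 1.20 Å at the start and 1.63 Å in the transition state; Pd2-H6 is 1.55 Å at the transition state and 1.50 Å at the end. At the saddle point the angle C6-H6-Pd2 is 91°, at the end 75°. Does the metal's hold on the carbons shift as H6 goes? Pd2-C6 is 2.30 Å at the start and 2.27 Å at the transition state; at the start Pd2-C1 is 2.02 Å, at the transition state 2.13 Å, at the end 2.30 Å. What becomes of the bond joining C1 and C6? C1-C6 comes to 1.40 Å in the transition state, against 1.48 Å at the start and 1.36 Å at the end. How do the remaining ligands respond? Pd2-P5 goes from 2.43 Å at the start to 2.37 Å in the transition structure and to 2.32 Å at the end; Pd2-Cl4 is 2.41 Å in the transition state, against 2.35 Å at the start and 2.45 Å at the end.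

OrbMol v2 was fitted to ωB97M-V/def2-TZVPD, and a small network taught at that level on like steps corrected its electronic energies. With these geometries in hand, the energies follow. Barriers start from the starting minimum, as gas-phase electronic energy. Forward, the step faces a barrier of 1.6 kcal/mol. One initial conformer lies behind the barrier. The end minus the start is -0.7 kcal/mol, too little to call one the lower. One barrier of the step, forward or back, lies near the method's error. Electronic energies hold no zero-point energy, and a hydrogen moves in this step. This is one step of the cycle, from a complex treated as already formed.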